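`C=C[C:8]#[N+:7][O-:9].O=S(=O)(c1ccc(Cl)cc1)[C:5]#[N:2]`

The ring of atoms in which the bonds change holds five atoms at the saddle point: C8, N7 and O9 from one partner, C5 and N2 from the other, as drawn in `C=C[C:8]#[N+:7][O-:9].O=S(=O)(c1ccc(Cl)cc1)[C:5]#[N:2]>>C=C[c:8]1[n:7][o:9][c:5](S(=O)(=O)c2ccc(Cl)cc2)[n:2]1`. The step drawn here, read from left to right, is a 1,3-dipolar cycloaddition of a nitrile oxide to a nitrile.

I read this step the way I read any drawing at my desk, by checking what is joined to what. On the left, C8 carries the vinyl group and is triple-bonded to N7, and N7 carries O9 with its negative charge. In the other partner, C5 carries the sulfonyl group with its chlorophenyl ring and is triple-bonded to N2. Two bonds form, C8-N2 and O9-C5, and they join the two molecules at both ends. On the right, the vinyl group stays on C8 and the sulfonyl group stays on C5.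

The saddle point and the minima on both sides were optimised at B3LYP-D3(BJ)/def2-SVP; every other level here is a single point on those geometries. For anyone planning around such a number, two things are open. How high is the barrier at each level? And how far apart do the levels put it?

Barriers are counted from the complex of the two partners; unless something else is named they are given in electronic energy, in the gas phase, at B3LYP-D3(BJ)/def2-SVP. At the start stands a 13.6 kcal/mol barrier in electronic energy above the complex of the two partners at B3LYP-D3(BJ)/def2-SVP in the gas phase. A single point on those structures brings a 14.4 kcal/mol barrier in electronic energy above the complex of the two partners at B3LYP-D3(BJ)/def2-TZVP//B3LYP-D3(BJ)/def2-SVP in the gas phase. The next single point brings a 17.6 kcal/mol barrier in electronic energy above the complex of the two partners at ωB97X-D/def2-TZVP//B3LYP-D3(BJ)/def2-SVP in the gas phase.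

Now the energy of the whole step. The geometry's own level comes with a reaction energy in electronic energy between the minima at the two ends of the path at B3LYP-D3(BJ)/def2-SVP in the gas phase that comes to -49.2 kcal/mol. Next stands a reaction energy in electronic energy between the minima at the two ends of the path at B3LYP-D3(BJ)/def2-TZVP//B3LYP-D3(BJ)/def2-SVP in the gas phase that comes to -46.0 kcal/mol. Then comes a reaction energy in electronic energy between the minima at the two ends of the path at ωB97X-D/def2-TZVP//B3LYP-D3(BJ)/def2-SVP in the gas phase that comes to -53.8 kcal/mol.

Now the shifts in the barrier, in the same order of levels. In electronic energy in the gas phase, the change from B3LYP-D3(BJ)/def2-SVP to B3LYP-D3(BJ)/def2-TZVP//B3LYP-D3(BJ)/def2-SVP moves the barrier, counted from the complex of the two partners, by 0.8 kcal/mol, which counts as about the same. In electronic energy in the gas phase, the change from B3LYP-D3(BJ)/def2-SVP to ωB97X-D/def2-TZVP//B3LYP-D3(BJ)/def2-SVP raises the barrier, counted from the complex of the two partners, by 4.0 kcal/mol.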